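The question is which bonds the step `C[C:4]1=[CH:7][CH2:1][S:5](=O)(=O)[CH2:6][CH:10]=[C:8]1C=O>>C/[C:4]([CH:7]=[CH2:1])=[C:8](\C=O)[CH:10]=[CH2:6].O=[S:5]=O` breaks and makes, and where the step stands in its class. C1-S5 and C6-S5 have to break, C1-C7, C10-C6 and C4-C8 each rise to a double bond, and C7-C4 and C8-C10 each drop to a single bond. As drawn, from left to right, this step is a cheletropic loss of sulfur dioxide from a 2,7-dihydrothiepine 1,1-dioxide to a hexa-1,3,5-triene whose middle double bond is cis along the chain. In the triene that forms, the chain runs cis through the middle double bond, so the two other groups on that bond, one of them a methyl group, stand cis to each other; whether the bond is labelled E or Z depends only on the priority ranks of its groups. On the left stands one molecule with a seven-membered ring that holds one sulfur atom and six carbon atoms. The sulfur atom S5 carries two oxygen atoms and has C1 and C6 as its ring neighbours. C1 and C6 are methylene groups, C1 bonded to C7 and C6 bonded to C10. C7 and C10 each carry one hydrogen. C4 carries a methyl group, C8 carries an aldehyde group, and C4 and C8 are bonded to each other. On the right stand two separate molecules. One is sulfur dioxide, in which S5 has its two oxygen atoms and no carbon neighbour. The other is an open chain of six carbon atoms with three carbon-carbon double bonds, and C1 and C6 are its methylene ends. Every double bond that is new on the right joins two atoms already bonded on the left. The comparison is of electronic energies in the gas phase; a reaction energy is the difference between the separate, relaxed molecules of the two sides; the geometries come from B3LYP-D3(BJ)/def2-SVP and stay the same at both levels. From B3LYP-D3(BJ)/def2-SVP to B3LYP-D3(BJ)/def2-TZVP this step's reaction energy goes from 18.0 kcal/mol to 22.2 kcal/mol: the reaction energy shifts by +4.2 kcal/mol. Among the 137 steps counted for this class, the median shift is +3.2 kcal/mol and eight of ten fall between +1.7 kcal/mol and +3.9 kcal/mol; this step is among those counted and lies over that span. With a further step of this class in hand, the class's rule gives its reaction energy at B3LYP-D3(BJ)/def2-TZVP as the one at B3LYP-D3(BJ)/def2-SVP plus 3.2 kcal/mol, usually to within 1.5 kcal/mol (how far the span above reaches from its median); the margin tells how well the one level can stand in for the other in this class, not how accurate either is. Worked on this step, 18.0 kcal/mol plus 3.2 kcal/mol makes 21.2 kcal/mol; the value computed at B3LYP-D3(BJ)/def2-TZVP is 22.2 kcal/mol; 1.0 kcal/mol apart, inside the margin; since the margin is the span's longer side, a step beyond the end nearer the median can still lie inside it.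

How often such an estimate holds was counted on some computed cases of the class; for further cases it may hold less often.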